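`Cc1ccc([N:5]=[N+:8]=[N-:4])cc1.C/[CH:9]=[CH:7]/C=O>>Cc1ccc([N:5]2[N:8]=[N:4][C@@H:9](C)[C@@H:7]2C=O)cc1`

`C[Si](C)(C)[N:5]=[N+:8]=[N-:4].C/[CH:9]=[CH:7]/C=O>>C[Si](C)(C)[N:5]1[N:8]=[N:4][C@@H:9](C)[C@@H:7]1C=O`

The two reactions drawn here belong to one class: read from left to right, each is a 1,3-dipolar cycloaddition of an azide to an alkene.

The single change between the two structures is the group on N5: the 4-methylphenyl member has a benzene ring there, with a methyl group opposite the point of attachment, and the trimethylsilyl member has a silicon atom bearing three methyl groups. Everything else in the two drawings is identical. The azide is the nitrogen chain N5, N8, N4, drawn with a plus charge on N8 and a minus charge on N4. The partner in both members is one small aldehyde, with a trans carbon-carbon double bond, C7-C9. The aldehyde group stands on C7 and a methyl group on C9. Two bonds form: N5-C7 and N4-C9. C7-C9 drops to a single bond, and so does N5-N8. Nothing leaves, and each product holds every atom of its azide and of the aldehyde. The changed group sits directly on N5, an atom that gains a bond, and so it is attached to one of the reacting atoms. Each product is a neutral five-membered ring made of N5, N8, N4, C9 and C7, with a double bond between N8 and N4. In that ring, C9 carries the methyl group, C7 carries the aldehyde group, and N5 carries the group that defines the member.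

The barriers are told in electronic energy, in the gas phase; at 1.0 kcal/mol or less a gap counts as too close to call; the energies at both levels rest on the geometries optimised at B3LYP-D3(BJ)/def2-SVP; the zero of both barriers is the separated molecules. The 4-methylphenyl member's barrier stands at 13.0 kcal/mol and the trimethylsilyl member's at 14.1 kcal/mol at B3LYP-D3(BJ)/def2-SVP; between the two lies a gap of 1.1 kcal/mol, the 4-methylphenyl member being the lower. At B3LYP-D3(BJ)/def2-TZVP the calculation gives 17.5 kcal/mol for the 4-methylphenyl member and 19.8 kcal/mol for the trimethylsilyl member: the two lie 2.3 kcal/mol apart, and the 4-methylphenyl member has the lower barrier. Set against B3LYP-D3(BJ)/def2-SVP, B3LYP-D3(BJ)/def2-TZVP moves the 4-methylphenyl member's barrier by +4.5 kcal/mol and the trimethylsilyl member's by +5.7 kcal/mol: the gap (the trimethylsilyl member's barrier less the 4-methylphenyl member's) goes from +1.1 kcal/mol to +2.3 kcal/mol and so moves by 1.2 kcal/mol. For the 490 pairs counted in this class, which 505 reactions make up, a barrier's move has a median size of 4.1 kcal/mol, a gap's move one of 0.5 kcal/mol, and eight of ten gaps move by no more than 1.0 kcal/mol; counted over the 278 pairs whose gap is called at B3LYP-D3(BJ)/def2-SVP: the same order at B3LYP-D3(BJ)/def2-TZVP in 234, the other order in none, too close to call in 44; this pair is among those counted. Where a further pair of the class comes in, the gap at B3LYP-D3(BJ)/def2-SVP carries over to B3LYP-D3(BJ)/def2-TZVP as it is, within 1.0 kcal/mol in eight cases of ten; a single barrier is another matter: its median move, 4.1 kcal/mol, is at least twice the gap's, 0.5 kcal/mol; these numbers are on the change of level alone, not on how true either level is. This pair's own move of the gap, 1.2 kcal/mol, lies beyond the 1.0 kcal/mol of eight in ten; the 4-methylphenyl member has the lower barrier at B3LYP-D3(BJ)/def2-SVP and at B3LYP-D3(BJ)/def2-TZVP alike: the order holds.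

How often such an estimate holds was counted on some computed cases of the class; for further cases it may hold less often.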